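Start with the groups at the reacting atoms in `COC[C:8]#[N+:1][S-:5].C1COC([C:4]#[N:2])O1>>COC[c:8]1[n:1][s:5][c:4](C2OCCO2)[n:2]1`: C8 carries a methoxymethyl group through its methylene carbon, and C4 carries a dioxolane ring through the ring carbon that stands between the two oxygens. As drawn, from left to right, this step is a 1,3-dipolar cycloaddition of a nitrile sulfide to a cyano group. S5 and N2 carry no substituent on either side. The left side has two separate molecules. One is the nitrile sulfide `COC[C:8]#[N+:1][S-:5]`, an open chain in which C8 is triple-bonded to N1, N1 carries a formal plus charge, and S5, at the end of the chain, carries a formal minus charge. The other is the nitrile `[N:2]#[C:4]C1OCCO1`, a dioxolane bearing the cyano group, with C4 triple-bonded to N2. The right side has one molecule, the thiadiazole `COC[c:8]1[n:1][s:5][c:4](C2OCCO2)[n:2]1`: a five-membered ring of one sulfur, two nitrogens and two carbons, drawn with no formal charges. Two bonds form. C8-N2 joins the nitrile sulfide's carbon to the cyano nitrogen, and S5-C4 joins its sulfur to the cyano carbon. C8-N1 and N2-C4, drawn triple on the left, are ring bonds on the right, and no bonded pair comes apart. One set of geometries, optimised at B3LYP-D3(BJ)/def2-SVP, serves both levels; electronic energies in the gas phase are used throughout; reaction energies are differences between the separate, relaxed molecules of the two sides. For this step the calculation gives a reaction energy of -56.0 kcal/mol at B3LYP-D3(BJ)/def2-SVP and of -52.5 kcal/mol at B3LYP-D3(BJ)/def2-TZVP; the shift is +3.5 kcal/mol. In this class, with 68 steps counted, the shift has a median of +3.3 kcal/mol, eight of ten from +2.4 kcal/mol to +3.9 kcal/mol; this step, not one of those counted, lies inside that span. For a further step in this class, add 3.3 kcal/mol to the value at B3LYP-D3(BJ)/def2-SVP, and the result estimates that step's reaction energy at B3LYP-D3(BJ)/def2-TZVP, give or take 0.9 kcal/mol, that span's farthest reach from its median; what the margin covers is the shift's spread among the counted steps, not the error of either level. This step by the rule: -56.0 kcal/mol plus 3.3 kcal/mol comes to -52.7 kcal/mol; at B3LYP-D3(BJ)/def2-TZVP the calculation gives -52.5 kcal/mol; the difference, 0.2 kcal/mol, is inside the margin; taken over unchanged, the value at B3LYP-D3(BJ)/def2-SVP would lie 3.5 kcal/mol from the one at B3LYP-D3(BJ)/def2-TZVP.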